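Bonds to make, bonds to break: you read them by their atom labels off this reaction, `COC(=O)c1ccc(/[CH:1]=[CH:5]/[CH2:7][O:8][C:2]#[N:4])cc1>>COC(=O)c1ccc([C@@H:1]([CH:5]=[CH2:7])[N:4]=[C:2]=[O:8])cc1`. The step drawn here, read from left to right, is a [3,3]-sigmatropic rearrangement of an allylic cyanate or thiocyanate to an isocyanate or isothiocyanate. You have one bond to make, N4-C1, and one bond to break, O8-C7.

What do you have on the left? A benzene ring with two groups in para positions: a methyl ester group, which stands outside the labelled atoms, and a three-carbon chain. C1 is the chain carbon joined to the ring, and it bears one hydrogen. C1 and C5 share a double bond, drawn trans, and C5 bears one hydrogen as well. C7 is a methylene carbon bonded to C5 and to O8. O8 links that methylene to C2, and C2 is the carbon of the cyano group, triply bonded to N4.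

How far apart are the two atoms of the new bond? Count along the chain: C1, C5, C7, O8, C2, N4. That makes six atoms in a row, and at the saddle point these reacting atoms form a ring of six.

What else changes? Four bonds keep their atoms and change their order. C2-O8 rises to a double bond. N4-C2 drops to a double bond. C7-C5 rises to a double bond. C5-C1 drops to a single bond.

What is new on the right? C1 now bears an isocyanate group through N4 and a vinyl group through C5, beside its hydrogen and the aryl ring. These are four different groups, and the product is drawn with one defined configuration at C1.

Counted from the reactant at its lowest located minimum: electronic energies, gas phase, geometries from B3LYP-D3(BJ)/def2-SVP throughout. At M06-2X/def2-TZVP this step's barrier is 21.2 kcal/mol, at ωB97M-V/def2-TZVP 18.4 kcal/mol: a move by -2.8 kcal/mol. The class's own record, 165 steps computed alike: a median move of -2.2 kcal/mol, eight of ten from -2.8 kcal/mol to -1.1 kcal/mol: this step lies at the lower edge of that span. A next step of this class computed alike: its barrier at M06-2X/def2-TZVP plus the class's median, give or take 1.1 kcal/mol, is what to expect at ωB97M-V/def2-TZVP: it held in eight of ten or more of these steps. Tried on this step: 19.0 kcal/mol expected, 18.4 kcal/mol found at ωB97M-V/def2-TZVP: off by 0.6 kcal/mol, inside the allowance.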